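`C[N-:3][N+:4]#[C:6]C(F)(F)F.C[C:9]#[CH:2]>>C[n:3]1[n:4][c:6](C(F)(F)F)[cH:2][c:9]1C`

`CC[C:6]#[N+:4][N-:3]C.C[C:9]#[CH:2]>>CC[c:6]1[n:4][n:3](C)[c:9](C)[cH:2]1`

The pair shown is made of two reactions of a single class: from left to right as drawn, a 1,3-dipolar cycloaddition of a nitrile imine to an alkyne each time.

Start with what stays the same: the trifluoromethyl member and the ethyl member share the alkyne `C[C:9]#[CH:2]`, with hydrogen on C2 and a methyl group on C9, and both nitrile imines carry a methyl group on N3. Left-hand side, each time: two separate molecules, the alkyne and a nitrile imine, whose open chain runs N3, N4, C6, with a negative charge drawn on N3, a positive charge on N4 and a triple bond from N4 to C6. Right-hand side, each time: one neutral molecule built on a five-membered ring, running N3, N4, C6, C2, C9 and back to N3. New on the right, for both members: the bonds C6-C2 and N3-C9. Gone from the left: the triple bond between N4 and C6, the triple bond between C2 and C9, and both formal charges; each of those atom pairs stays bonded inside the ring. The one changed group stands on C6: a trifluoromethyl group in the trifluoromethyl member, an ethyl group in the ethyl member. On both sides it sits directly on an atom whose bonds change, bound through its own carbon; on the right, C6 is the ring atom between N4 and C2.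

Either member's reaction energy is a difference between the separate, relaxed molecules of the two sides: right-hand side less left-hand side; what is compared throughout is the electronic reaction energy at B3LYP-D3(BJ)/def2-SVP; structures are not part of the comparison: reactants and products are the gas-phase ones in both media; lower means more negative or less positive, and a lower member is named only where the two differ by more than 1.0 kcal/mol.

The trifluoromethyl member's reaction energy in the gas phase amounts to -116.6 kcal/mol, the ethyl member's to -110.5 kcal/mol; the two differ by 6.1 kcal/mol, with the trifluoromethyl member the lower.

In a conductor-like polarizable continuum model of toluene, -116.3 kcal/mol is computed as the reaction energy of the trifluoromethyl member, -109.4 kcal/mol as that of the ethyl member; the trifluoromethyl member's reaction energy is the lower of the two, by 6.9 kcal/mol.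

On paper, the ethyl member's reaction forwards and the trifluoromethyl member's backwards add up to an exchange, whose energy is the ethyl member's reaction energy less the trifluoromethyl member's.

The trifluoromethyl member's reaction energy shifts by +0.3 kcal/mol between the gas phase and the conductor-like model of toluene; the ethyl member's shifts by +1.1 kcal/mol; the difference between the two changes by 0.8 kcal/mol, from +6.1 kcal/mol to +6.9 kcal/mol.

In this class, where 114 pairs of 136 reactions are counted, the median shift of a reaction energy is 0.8 kcal/mol in size, the median change of a difference 0.3 kcal/mol; eight in ten differences change by 0.7 kcal/mol or less; a lower member is named in the gas phase in 87 pairs; in the conductor-like model of toluene that member stays lower in 83, gives way in none, and the call is too close in 4; this pair is part of that count.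

Looking ahead to the next pair of this class, take the difference in the conductor-like model of toluene to be its value in the gas phase: within 0.7 kcal/mol of that value eight times out of ten; in 83 of the 87 ranked pairs the lower member stays the same; single reaction energies are shifted at least twice as much, 0.8 kcal/mol against 0.3 kcal/mol in the median; the counts compare one setting with the other and give no verdict on the continuum model.

For this pair the rule is off by 0.8 kcal/mol, a miss outside the 0.7 kcal/mol that covers eight pairs in ten; the ranking is the same both times: the trifluoromethyl member lies lower in the gas phase and in the conductor-like model of toluene.

How often such an estimate holds was counted on some computed cases of the class; for further cases it may hold less often.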